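How high is the barrier for this step, and how long are the two changing bonds at its transition state: `O(C[C@@H]1CC[C@H](n2cnc3c2[nH]c[n:4]c3=O)O1)C(=O)OCCCC.C[CH2:2][Br:1]>>C([C@H]1O[C@@H](n2cnc3c([n+:4]([CH2:2]C)c[nH]c23)=O)CC1)OC(=O)OCCCC.[Br-:1]`?

At the sight of these structures the forecaster thought that two neutral partners would have to create charges here. What happens here is a substitution of halide by the ring nitrogen of a pyridine-type heteroarene.

Let us read the drawing slowly. On the left, N4 is a ring nitrogen of the substrate and bears no hydrogen, and C2 is the methylene carbon of the bromoethane, bonded to Br1. On the right, N4 carries a positive charge and an ethyl group, and Br1 stands as bromide. Two bonds change: N4-C2 forms and C2-Br1 breaks. The butyl carbonate chain and the five-membered oxygen ring appear unchanged on both sides.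

Now back to the reasoning. The forecaster reasoned that nothing would shelter the developing ion pair and that the barrier should be raised by it. The forecaster judged that N4 should be a fairly good nucleophile, since the protonated ring nitrogen should push electron density toward it. The forecaster thought that the large ring system should carry the positive charge well and lower the barrier compared with a simple amine. It thought that the methyl group on C2 would add some cost to the backside approach. The forecaster expected a late transition state, with much of the charge separation present. It reasoned that the carbon-bromine bond should be strongly stretched there, and that the forming N4-C2 bond should be advanced but unfinished.

For the numbers that come next, the zero is the complex of both partners, in gas-phase electronic energy, unless said otherwise. The geometries and energies were obtained with the neural network potential OrbMol v2.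

Let us take the height now. The calculation arrives at a barrier that comes to 28.1 kcal/mol. The blind guess of 25.0 kcal/mol for the barrier came out 3.1 kcal/mol too low. The path started from a single starting conformer.

Next, the look of the saddle point. For the bonds and the partners, GFN2-xTB supplied the Wiberg bond orders and the charges. Between the partners, the substrate has given up charge at the saddle point, and the bromoethane has taken up charge at the saddle point. The computed structure has a bond order of 0.34 for N4-C2 at the saddle, beside a bond order of 0.51 for C2-Br1.

Your second question concerns the lengths. Take the forming bond: the computed structures have N4-C2 of length 1.49 Å at the product end of the path, and N4-C2 measuring 1.98 Å at the saddle point. The guess of 2.03 Å for N4-C2 was 0.05 Å too long.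

The other bond shows a C2-Br1 separation of 1.96 Å at the start of the path, and C2-Br1 measuring 2.57 Å in the transition structure. The guess of 2.55 Å for C2-Br1 was 0.02 Å too short. The potential was trained to match ωB97M-V/def2-TZVPD.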